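`C[C@H:5]1O[CH2:7][C@H:1]2C[C@H:9]21`

A methyl group and the ring oxygen sit on C5 in `C[C@H:5]1O[CH2:7][C@H:1]2C[C@H:9]21>>C[C:5]1=[CH:9]C[CH:1]=[CH:7]O1.[H][H]`, and C5 also bears the hydrogen atom H5 and a bond to C9. The same oxygen links C5 to C7, a methylene carbon whose two hydrogen atoms include H7. C7 is bonded to C1, and C1 and C9 are the two ring-fusion carbons of the reactant, each bearing one hydrogen atom and each bonded to an unlabelled methylene carbon. The reactant is bicyclic: a five-membered ring of C5, the oxygen, C7, C1 and C9 shares the C1-C9 bond with a cyclopropane ring, which the unlabelled methylene carbon completes. Steps of two public data sets, computed anew, with the same pattern of forming, breaking and order-changing bonds between the same elements make up its class. The one oxygen atom stands on two of the reacting carbons, C5 and C7, and the methyl group stands on C5 alone; C1 and C9 carry carbon neighbours and their own hydrogen atoms. Formal charges are absent on both sides of the arrow. Three bonds break: C5-H5, C7-H7 and C1-C9. One bond forms, H5-H7, and the two hydrogen atoms from the carbons that flank the oxygen leave as molecular hydrogen, `[H][H]`. Breaking C1-C9 opens the bicyclic skeleton to a single ring. The product `C[C:5]1=[CH:9]C[CH:1]=[CH:7]O1` is a six-membered ring of C5, C9, the unlabelled methylene carbon, C1, C7 and the oxygen. In it, C5-C9 rises to a double bond and C7-C1 rises to a double bond, and the oxygen now stands on a doubly bonded carbon at each side. At the saddle point the reacting atoms H5, H7, C7, C1, C9 and C5 form a ring of six atoms. Barriers from the minimum at the reactant end of the path, in electronic energy, in the gas phase, on geometries optimised at B3LYP-D3(BJ)/def2-SVP. 77.7 kcal/mol at B3LYP/def2-SVP, 76.5 kcal/mol at B3LYP-D3(BJ)/def2-SVP: this step's barrier moves by -1.2 kcal/mol between the two. Over 35 steps of the class, computed alike, that change has a median of -1.8 kcal/mol; its middle eight tenths run from -2.5 kcal/mol to -1.2 kcal/mol: this step lies at the upper edge of that span. Add the class's median to a barrier at B3LYP/def2-SVP: in eight of ten or more of these steps the sum lay within 0.7 kcal/mol of the barrier at B3LYP-D3(BJ)/def2-SVP; on a next step of the class allow for as much. For this step the sum is 75.9 kcal/mol and the barrier at B3LYP-D3(BJ)/def2-SVP 76.5 kcal/mol: 0.6 kcal/mol apart, within the allowance; without the median added the miss is 1.2 kcal/mol; this step is one of the 35 steps counted.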